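What could the forecaster see, and what stayed hidden? It saw the structures, the bonds that change, the level and the medium, and it saw no number of the calculation. The step as drawn is `C[C:2]1(C)[CH:7]=[C:6](c2ccco2)[CH:3]=[CH:1][S:5]1>>C[C:2](C)=[CH:7]/[C:6](c1ccco1)=[CH:3]\[CH:1]=[S:5]`. As drawn, from left to right, this step is a six-electron ring opening of a 2H-thiopyran, in which the bond from sulfur to the saturated ring carbon breaks, to an open-chain thiocarbonyl compound with a cis middle double bond.

The drawing alone tells a good deal. The six-membered ring holds S5, C2, C7, C6, C3 and C1. C2 carries two methyl groups, C6 carries a furyl group, and the ring has its double bonds at C7-C6 and C3-C1. Going around the ring to the open chain, S5-C2 breaks, C2-C7 rises to a double bond, C7-C6 drops to a single bond, C6-C3 rises to a double bond, C3-C1 drops to a single bond and S5-C1 rises to a double bond. The drawing cannot say three things: how long the breaking bond gets at the saddle point, where that saddle point lies between the two ends, and how high it stands.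

The forecaster reasoned that a carbon-sulfur bond would be long and soft. It expected S5-C2 to stretch beyond its normal length at the transition state. The forecaster thought the two methyl groups on C2 would ease that stretching. It reasoned that the thiocarbonyl group would be a poor double bond for sulfur. That cost should make the opening uphill and should push the transition state toward the product side. The forecaster concluded from both effects that the transition state would be central. The forecaster guessed a figure for the stretched bond and a figure for the barrier.

Now each question in turn. What does the breaking bond measure on the path? The optimised structures have S5-C2 measuring 1.86 Å at the reactant end of the path and S5-C2 measuring 2.59 Å at the transition state. The forecast of 2.32 Å for S5-C2 is 0.27 Å shorter than the calculated value.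

A length alone leaves open how much bond remains, and a sceptic wants that too. Charges are IAO charges and bond orders are Wiberg bond orders in the IAO basis, at B3LYP-D3(BJ)/def2-SVP. Has charge shifted between the two atoms of that bond? For sulfur the calculation pairs S5 with a charge of 0.16 e at the reactant end of the path with S5 with a charge of -0.07 e at the transition state. For the carbon it pairs C2 with a charge of 0.00 e at the reactant end of the path with C2 with a charge of 0.13 e at the transition state.

How much of the bond is left at the saddle point? The structure there carries an S5-C2 bond order of 0.30, and S5-C2 stands at 70% of its change in bond order. The rest of the ring has to be checked as well, bond by bond. The same structure has an S5-C1 bond order of 1.51, a C2-C7 bond order of 1.46 and a C6-C3 bond order of 1.34. Beside these stand a C7-C6 bond order of 1.30 and a C3-C1 bond order of 1.42. Where, then, does the saddle point lie between ring and chain? The blind forecast that the transition state would be central does not hold: the transition state is late. Is there any stop along the way? The path has a single stage.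

That leaves the energy. Unless something else is named, an energy here is an electronic energy at ωB97M-V/def2-TZVP on geometries from B3LYP-D3(BJ)/def2-SVP in the gas phase and a barrier is counted from the reactant at its lowest located minimum. What does the open chain cost overall? The calculation has a reaction energy of 16.7 kcal/mol between the reactant and the product, each at its lowest located minimum, in electronic energy at ωB97M-V/def2-TZVP//B3LYP-D3(BJ)/def2-SVP in the gas phase.

Could the surrounding medium shift the barrier? At B3LYP-D3(BJ)/def2-SVP, in electronic energy, the SMD (solvation model based on density) continuum model of acetonitrile in place of the gas phase moves the barrier, counted from the reactant at its lowest located minimum, by 0.4 kcal/mol: the two values count as about the same. For the other medium, at B3LYP-D3(BJ)/def2-SVP, in electronic energy, the SMD (solvation model based on density) continuum model of toluene in place of the gas phase moves the barrier, counted from the reactant at its lowest located minimum, by 0.3 kcal/mol: the two values count as about the same.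

How high is the barrier itself, and how much does the answer hang on the method? The barrier in electronic energy above the reactant at its lowest located minimum in the gas phase, always with the saddle point and the minima on both sides as optimised at B3LYP-D3(BJ)/def2-SVP, comes to 20.7 kcal/mol at B3LYP-D3(BJ)/def2-SVP, 19.6 kcal/mol at B3LYP/6-31G(d), 28.0 kcal/mol at M06-2X/def2-TZVP, 24.7 kcal/mol at PBE0-D3(BJ)/def2-SVP and 29.6 kcal/mol at ωB97M-V/def2-TZVP. The blind forecast of 26.0 kcal/mol for the barrier in electronic energy above the reactant at its lowest located minimum at ωB97M-V/def2-TZVP//B3LYP-D3(BJ)/def2-SVP in the gas phase lies 3.6 kcal/mol under the calculated value.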